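Which groups sit at the reacting atoms of `C/[N:7]=[CH:5]/[CH:8]=[C:1](/C1CC1)[CH3:2]>>C[NH:7]/[CH:5]=[CH:8]\[C:1](C1CC1)=[CH2:2]`? N7 carries a methyl group and is double-bonded to C5, a carbon with one hydrogen. C1 carries a cyclopropyl ring and the methyl carbon C2, which holds H2 among its three hydrogens. C1 is double-bonded to C8, and C8 is single-bonded to C5.

The step drawn here, read from left to right, is a [1,5] sigmatropic shift of hydrogen from a methyl group, cis to the imine carbon and facing the lone pair of nitrogen, to the nitrogen of a 1-azadiene, giving a dienamine.

Which bonds change between these atoms? The H2-C2 bond breaks and the H2-N7 bond forms. C2-C1 rises to a double bond, and C8-C5 rises to a double bond. C1-C8 drops to a single bond, and C5-N7 drops to a single bond.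

What does the product bear that is new? N7 now holds the former H2 beside its methyl group, and C2 is a methylene end on C1.

Counted from the reactant at its lowest located minimum: electronic energies, gas phase, geometries from B3LYP-D3(BJ)/def2-SVP throughout. At M06-2X/def2-TZVP this step's barrier is 29.0 kcal/mol, at ωB97M-V/def2-TZVP 29.7 kcal/mol: a move by +0.7 kcal/mol. In its class the 193 steps computed alike have a median move of +0.5 kcal/mol; between +0.2 kcal/mol and +0.8 kcal/mol fall eight of ten moves: this step lies inside that span. Take what M06-2X/def2-TZVP gives for the barrier of a next step computed alike, add the class's median, and the result estimates the ωB97M-V/def2-TZVP barrier within an allowance of 0.3 kcal/mol: eight of ten or more of the steps counted came within the allowance. With nothing added this step's barriers at M06-2X/def2-TZVP and at ωB97M-V/def2-TZVP lie 0.7 kcal/mol apart; the sum with the median is 29.5 kcal/mol, 0.2 kcal/mol the distance left: within the allowance. This step does not belong to the 193 steps counted.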